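`N#Cc1cccc([C@@H:7]([F:5])[CH2:2][SiH3:6])c1`

Start with the drawing. C7 carries a fluorine and the aryl ring, whose cyano group stands meta; next door, C2 is a methylene carrying the silyl group. The reaction as drawn is `N#Cc1cccc([C@@H:7]([F:5])[CH2:2][SiH3:6])c1>>N#Cc1cccc([CH:7]=[CH2:2])c1.[F:5][SiH3:6]`. Si6-F5 forms, Si6-C2 breaks, C7-F5 breaks and C2-C7 rises to a double bond.

As drawn, from left to right, this step is a four-centre beta-elimination of a 2-substituted ethylsilane.

The forecaster pictured all of these changes in a single saddle point. The forecaster reasoned that the carbon-silicon bond on C2 would support positive charge building at C7 as the fluorine left. It expected the aryl ring to help spread that charge. It expected the meta cyano group to work slightly against this. The forecaster judged the arrangement costly because fluorine would have to leave carbon while bonding to silicon at an acute angle.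

For the overall energy, the forecaster reasoned that a very strong silicon-fluorine bond and a new carbon-carbon pi bond conjugated with the ring would outweigh the carbon-fluorine and carbon-silicon bonds lost. It expected the step to run downhill.

Now for real figures: barriers are counted from the reactant at its lowest located minimum; unless something else is named they are given in electronic energy, in the gas phase, at ωB97M-V/def2-TZVP//B3LYP-D3(BJ)/def2-SVP. The calculation gives a 31.8 kcal/mol barrier in electronic energy above the reactant at its lowest located minimum at ωB97M-V/def2-TZVP//B3LYP-D3(BJ)/def2-SVP in the gas phase. On the height of that climb, the blind forecast of 32.0 kcal/mol for the barrier in electronic energy above the reactant at its lowest located minimum at ωB97M-V/def2-TZVP//B3LYP-D3(BJ)/def2-SVP in the gas phase came out 0.2 kcal/mol too high, which counts as a hit.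

Bare electronic energy is only the first way to quote this saddle point. Zero-point energy is the vibrational energy that a molecule keeps even at absolute zero. With that term included, the figure becomes a 30.4 kcal/mol barrier in electronic energy with zero-point energy above the reactant at its lowest located minimum at ωB97M-V/def2-TZVP//B3LYP-D3(BJ)/def2-SVP in the gas phase. Enthalpy brings a 30.3 kcal/mol barrier in enthalpy above the reactant at its lowest located minimum at ωB97M-V/def2-TZVP//B3LYP-D3(BJ)/def2-SVP in the gas phase. Next comes a 30.5 kcal/mol barrier in free energy (harmonic, 1 atm) above the reactant at its lowest located minimum at ωB97M-V/def2-TZVP//B3LYP-D3(BJ)/def2-SVP in the gas phase. Grimme's treatment of the low modes gives a 30.6 kcal/mol barrier in free energy (low modes after Grimme, 1 atm) above the reactant at its lowest located minimum at ωB97M-V/def2-TZVP//B3LYP-D3(BJ)/def2-SVP in the gas phase. The molar standard state gives a 30.5 kcal/mol barrier in free energy (harmonic, 1 M) above the reactant at its lowest located minimum at ωB97M-V/def2-TZVP//B3LYP-D3(BJ)/def2-SVP in the gas phase and a 30.6 kcal/mol barrier in free energy (low modes after Grimme, 1 M) above the reactant at its lowest located minimum at ωB97M-V/def2-TZVP//B3LYP-D3(BJ)/def2-SVP in the gas phase.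

Now keep the geometries and swap the method. The barrier in electronic energy above the reactant at its lowest located minimum in the gas phase, always with the saddle point and the minima on both sides as optimised at B3LYP-D3(BJ)/def2-SVP, comes to 33.1 kcal/mol at B3LYP-D3(BJ)/def2-SVP, 29.2 kcal/mol at B3LYP-D3(BJ)/def2-TZVP, 37.9 kcal/mol at M06-2X/6-31G(d), 33.9 kcal/mol at ωB97X-D/def2-TZVP and 31.8 kcal/mol at ωB97M-V/def2-TZVP. Taking the changes one at a time, going from B3LYP-D3(BJ)/def2-SVP to B3LYP-D3(BJ)/def2-TZVP//B3LYP-D3(BJ)/def2-SVP, in electronic energy in the gas phase, lowers the barrier, counted from the reactant at its lowest located minimum, by 3.9 kcal/mol. Next, going from B3LYP-D3(BJ)/def2-SVP to M06-2X/6-31G(d)//B3LYP-D3(BJ)/def2-SVP, in electronic energy in the gas phase, raises the barrier, counted from the reactant at its lowest located minimum, by 4.8 kcal/mol. Finally, going from B3LYP-D3(BJ)/def2-SVP to ωB97X-D/def2-TZVP//B3LYP-D3(BJ)/def2-SVP, in electronic energy in the gas phase, moves the barrier, counted from the reactant at its lowest located minimum, by 0.8 kcal/mol, which counts as about the same.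

Solvent comes last. Going from the gas phase to a conductor-like polarizable continuum model of toluene at B3LYP-D3(BJ)/def2-SVP, in electronic energy, lowers the barrier, counted from the reactant at its lowest located minimum, by 1.9 kcal/mol, and going from the gas phase to the SMD (solvation model based on density) continuum model of toluene at B3LYP-D3(BJ)/def2-SVP, in electronic energy, lowers the barrier, counted from the reactant at its lowest located minimum, by 1.8 kcal/mol. For the second solvent, going from the gas phase to a conductor-like polarizable continuum model of acetonitrile at B3LYP-D3(BJ)/def2-SVP, in electronic energy, lowers the barrier, counted from the reactant at its lowest located minimum, by 3.6 kcal/mol, and going from the gas phase to the SMD (solvation model based on density) continuum model of acetonitrile at B3LYP-D3(BJ)/def2-SVP, in electronic energy, lowers the barrier, counted from the reactant at its lowest located minimum, by 4.1 kcal/mol.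

That leaves where the step leads. The path ends with a reaction energy in electronic energy between the minima at the two ends of the path at ωB97M-V/def2-TZVP//B3LYP-D3(BJ)/def2-SVP in the gas phase that comes to -18.7 kcal/mol. The geometry method gives a reaction energy in electronic energy between the minima at the two ends of the path at B3LYP-D3(BJ)/def2-SVP in the gas phase that comes to -15.6 kcal/mol. Full separation gives a reaction energy in electronic energy between the separate, relaxed molecules of the two sides at ωB97M-V/def2-TZVP//B3LYP-D3(BJ)/def2-SVP in the gas phase that comes to -14.3 kcal/mol. The blind forecast of -12.0 kcal/mol for the reaction energy in electronic energy between the separate, relaxed molecules of the two sides at ωB97M-V/def2-TZVP//B3LYP-D3(BJ)/def2-SVP in the gas phase came out 2.3 kcal/mol too high.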